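`C[N:3](C)[C@@:1]1(CC2CCCC2)[N:9]=[N:8]1`

Note to self, start at C1: it carries a dimethylamino group through N3, with two methyl groups on that nitrogen, and a methylene carbon attached to a cyclopentane ring. C1 is also a member of a three-membered ring with N8 and N9. The step as drawn: `C[N:3](C)[C@@:1]1(CC2CCCC2)[N:9]=[N:8]1>>C[N:3](C)[C:1]CC1CCCC1.[N:9]#[N:8]`. The step drawn here, read from left to right, is a loss of dinitrogen from a diazirine to a carbene. Left side, one molecule: `C[N:3](C)[C:1]1(CC2CCCC2)[N:9]=[N:8]1`, the diazirine, with four neighbours on C1, namely N3, the methylene carbon, N8 and N9. N8 and N9 bear no substituents; each has just C1 and its ring partner as neighbours. Right side, two molecules. `C[N:3](C)[C:1]CC1CCCC1` is the carbene, and its C1 has two neighbours, N3 and the methylene carbon, with no hydrogen on C1. `[N:9]#[N:8]` is dinitrogen, made of N8 and N9 and nothing else. C1-N9 and C1-N8 both break, and the three-membered ring is gone. No new bond joins a pair of atoms that was unbonded on the left. Between N9 and N8 the drawing has a double bond on the left and a triple bond on the right. Each reaction energy is taken between the separate, relaxed molecules of the two sides; both levels are run on one set of geometries, from B3LYP-D3(BJ)/def2-SVP; the energies are electronic, in the gas phase. For this step the calculation gives a reaction energy of -14.1 kcal/mol at B3LYP-D3(BJ)/def2-SVP and of -22.0 kcal/mol at B3LYP-D3(BJ)/def2-TZVP, a shift of -7.9 kcal/mol. For this class (107 counted steps), the shift has its median at -7.9 kcal/mol; -8.5 kcal/mol to -7.2 kcal/mol holds eight of ten; among those counted, this step lies inside that span. On a further step of the class, the class's rule gives that step's reaction energy at B3LYP-D3(BJ)/def2-TZVP as the one at B3LYP-D3(BJ)/def2-SVP less 7.9 kcal/mol, with a margin of 0.7 kcal/mol, as far as that span reaches from the median; such a margin covers the move from one level to the other and says nothing of the error left at the second. On this step -14.1 kcal/mol less 7.9 kcal/mol gives -22.0 kcal/mol, which is the value computed at B3LYP-D3(BJ)/def2-TZVP to the tenth.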